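`CC[C:8]#[N+:1][O-:2].FC(F)(F)[C:9]#[CH:4]>>CC[c:8]1[n:1][o:2][c:9](C(F)(F)F)[cH:4]1`

`CC[C:8]#[N+:1][O-:2].COB(OC)[C:9]#[CH:4]>>CC[c:8]1[n:1][o:2][c:9](B(OC)OC)[cH:4]1`

Taken from left to right as drawn, each of the two reactions is a 1,3-dipolar cycloaddition of a nitrile oxide to an alkyne.

The trifluoromethyl member and the dimethoxyboryl member share one left-hand partner, the nitrile oxide: an ethyl group on C8, a triple bond from C8 to N1, and O2 on N1, with a formal plus charge on N1 and a formal minus charge on O2. The second molecule on the left-hand side is in each case a terminal alkyne, with a triple bond between C4 and C9 and a hydrogen on C4. On the right-hand side of each reaction stands one molecule, a ring of five atoms: C8, N1, O2, C9 and C4 in that order. Two bonds are new there: C8-C4 and O2-C9 form. No pair of atoms bonded on the left-hand side is parted on the right-hand side, yet the two triple bonds are gone as triple bonds, and their atoms stand as neighbours in the ring. The formal charges are gone as well. The one group that differs sits on C9: a trifluoromethyl group in the trifluoromethyl member, a dimethoxyboryl group in the dimethoxyboryl member. On the left-hand side it is on an alkyne carbon, on the right-hand side on the ring carbon bonded to O2. Both times C9 is an atom whose bonds change, and the group stands directly on it.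

Neither the kind of energy nor the medium changes: each number is an electronic reaction energy in the gas phase; the four numbers rest on the structures optimised at B3LYP-D3(BJ)/def2-SVP; lower means further towards the negative; at 1.0 kcal/mol or less apart, two reaction energies are too close to call; a reaction energy is, for both members, the difference between the separate, relaxed molecules of the two sides, left-hand side subtracted from right-hand side.

At B3LYP-D3(BJ)/def2-SVP the trifluoromethyl member shows a reaction energy of -83.6 kcal/mol, the dimethoxyboryl member one of -78.4 kcal/mol: a difference of 5.2 kcal/mol, and the trifluoromethyl member lies lower.

At ωB97M-V/def2-TZVP, -86.5 kcal/mol is computed as the reaction energy of the trifluoromethyl member, -79.9 kcal/mol as that of the dimethoxyboryl member; the two differ by 6.6 kcal/mol, with the trifluoromethyl member the lower.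

Subtracting the trifluoromethyl member's reaction energy from the dimethoxyboryl member's gives the energy of a formal exchange: the dimethoxyboryl member's reaction forwards, the trifluoromethyl member's backwards.

Putting ωB97M-V/def2-TZVP in place of B3LYP-D3(BJ)/def2-SVP shifts the trifluoromethyl member's reaction energy by -2.9 kcal/mol and the dimethoxyboryl member's by -1.5 kcal/mol; the difference reads +5.2 kcal/mol at B3LYP-D3(BJ)/def2-SVP and +6.6 kcal/mol at ωB97M-V/def2-TZVP and so changes by 1.4 kcal/mol.

In this class, where 245 pairs of 172 reactions are counted, by size, reaction energies shift by 3.2 kcal/mol in the median and differences change by 0.5 kcal/mol; eight in ten differences change by no more than 1.1 kcal/mol; of 156 pairs with a lower member at B3LYP-D3(BJ)/def2-SVP, that member is still the lower at ωB97M-V/def2-TZVP in 135, the other one in none, and the call is too close in 21; this pair is one of the pairs counted for the class.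

For a pair of the class that was not counted, no correction is applied: the difference at B3LYP-D3(BJ)/def2-SVP is taken over at ωB97M-V/def2-TZVP, and eight times out of ten that misses by 1.1 kcal/mol or less; the ranking is kept in 135 of 156 ranked pairs; a difference changes by 0.5 kcal/mol in the median, a reaction energy on its own shifts by 3.2 kcal/mol: at least twice as much; the 1.1 kcal/mol reflects how the differences scatter, not how accurate either level is.

Carried over unchanged, this pair's difference would be off by 1.4 kcal/mol, outside the 1.1 kcal/mol allowed; the ranking is the same both times: the trifluoromethyl member lies lower at B3LYP-D3(BJ)/def2-SVP and at ωB97M-V/def2-TZVP.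

How often such an estimate holds was counted on some computed cases of the class; for further cases it may hold less often.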